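The forecaster thought at once of a carbon walking across three atoms. I follow that line before I look at any number.

I start with what is drawn. The reactant is `[H]/N=[C:6](\C)[NH:3]/[C:2](C)=[CH:7]/C`. The product is `[H]/N=[C:6](\C)[CH:7](C)/[C:2](C)=[N:3]/[H]`. C6 sits on N3 at the start. At the end it sits on C7. So C6-C7 forms and N3-C6 breaks. In the drawings N3-C2 rises to a double bond and C2-C7 drops to a single bond. The reacting atoms N3, C2, C7 and C6 make a ring of four atoms at the saddle point. That much I can read without help.

Now the forecaster's reasoning. The forecaster pictured C6 partly bonded to both N3 and C7 at once. It reasoned that a shift of this kind would have no comfortable orbital pathway. It reasoned that no charged centre, no catalyst and no surrounding medium would open another route. The forecaster thought the lone pair on the imine nitrogen next to C6 could steady the migrating carbon. It thought the methyl group on C2 and the lone pair on N3 could steady positive character at C2. The barrier was therefore expected below that of a bare hydrocarbon carbon shift, but it was still expected above anything thermally easy.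

Next, the position of the saddle point. The forecaster argued that the gains and losses in bonding between the two sides should roughly balance. From that balance it expected a step close to thermoneutral, and it guessed a central transition state.

Then the lengths. The forecaster reasoned that the breaking bond would be stretched moderately in so tight a ring. It expected the forming bond to be longer still, since it pictured a bridging carbon that would keep both partial bonds long.

That is the forecast. I commit to it and turn to the computed geometry.

I take the new bond to begin with. The optimised saddle point has a C6-C7 distance of 1.82 Å at the transition state. The forecast of 2.10 Å for C6-C7 came out 0.28 Å too long. For reference, the finished bond shows a C6-C7 distance of 1.53 Å at the product end of the path.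

Now the bond that goes. It starts from an N3-C6 distance of 1.39 Å at the reactant end of the path. At the top of the path I find an N3-C6 distance of 1.59 Å at the transition state. On this length, the forecast of 1.90 Å for N3-C6 came out 0.31 Å too long.

How far have the two bonds come? A word on definitions: the charges are IAO charges and the bond orders are of Wiberg's kind, in the IAO basis, at B3LYP-D3(BJ)/def2-SVP. By that count, C6-C7 has made 66% of its change in bond order at the transition state, and N3-C6 has made 37% of its change in bond order. Also, on average the two forming and breaking bonds stand at 51% of their change in bond order. As to where the saddle point lies: the blind forecast that the transition state would be central holds: this is a central transition state.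

The other two bonds of the ring get a look as well. They show an N3-C2 bond order of 1.62 at the transition state and a C2-C7 bond order of 1.12.

What remains is the energy. I fix the convention: what follows is electronic energy at ωB97M-V/def2-TZVP on geometries from B3LYP-D3(BJ)/def2-SVP in the gas phase wherever nothing else is named, with each barrier counted from the minimum at the reactant end of the path. The two ends of the path are joined by a reaction energy of -2.6 kcal/mol in electronic energy between the minima at the two ends of the path at ωB97M-V/def2-TZVP//B3LYP-D3(BJ)/def2-SVP in the gas phase. The climb to the four-atom ring comes out as a 59.8 kcal/mol barrier in electronic energy above the minimum at the reactant end of the path at ωB97M-V/def2-TZVP//B3LYP-D3(BJ)/def2-SVP in the gas phase. The blind forecast of 43.0 kcal/mol for the barrier in electronic energy above the minimum at the reactant end of the path at ωB97M-V/def2-TZVP//B3LYP-D3(BJ)/def2-SVP in the gas phase came out 16.8 kcal/mol too low.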